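`Fc1ccc(-c2cccc([C:2]3=[CH:1][C:9](=[O:7])[C:6](=[O:4])[O:5]3)c2)cc1`

The reactant is a five-membered ring in which O5 stands between C2 and C6. C2 carries an aryl group that bears a fluorophenyl ring, and C1, next to it, carries the one ring hydrogen. C9 and C6 are neighbouring ring carbons, each with an exocyclic oxygen: O7 on C9 and O4 on C6. The reaction as drawn is `Fc1ccc(-c2cccc([C:2]3=[CH:1][C:9](=[O:7])[C:6](=[O:4])[O:5]3)c2)cc1>>Fc1ccc(-c2cccc([C:2]([CH:1]=[C:9]=[O:7])=[O:5])c2)cc1.[C-:6]#[O+:4]`. As drawn, from left to right, this step is a loss of carbon monoxide from a furan-2,3-dione to an alpha-oxoketene.

Two bonds break, O5-C6 and C6-C9, and C6 departs with O4 as carbon monoxide. In the open chain that remains, O5-C2 rises to a double bond, C9-C1 rises to a double bond, and C1-C2 drops to a single bond, while in the carbon monoxide C6-O4 rises to a triple bond.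

The saddle point and the minima on both sides were optimised at B3LYP-D3(BJ)/def2-SVP in the gas phase, and every other level here is a single point on those structures. How high is the barrier at the geometry's own level? What does each other level give, and how far does each number stand from that one? Unless something else is named, an energy here is an electronic energy at B3LYP-D3(BJ)/def2-SVP in the gas phase, and a barrier is counted from the reactant at its lowest located minimum.

The step has a barrier in electronic energy above the reactant at its lowest located minimum at B3LYP-D3(BJ)/def2-SVP in the gas phase that comes to 28.4 kcal/mol. A single point on these structures yields a barrier in electronic energy above the reactant at its lowest located minimum at B3LYP/def2-SVP//B3LYP-D3(BJ)/def2-SVP in the gas phase that comes to 28.6 kcal/mol. The next level, with another basis set, gives a barrier in electronic energy above the reactant at its lowest located minimum at B3LYP/6-31G(d)//B3LYP-D3(BJ)/def2-SVP in the gas phase that comes to 27.7 kcal/mol. Another functional on that basis set gives a barrier in electronic energy above the reactant at its lowest located minimum at M06-2X/6-31G(d)//B3LYP-D3(BJ)/def2-SVP in the gas phase that comes to 30.9 kcal/mol. The level after it brings a barrier in electronic energy above the reactant at its lowest located minimum at PBE0-D3(BJ)/def2-SVP//B3LYP-D3(BJ)/def2-SVP in the gas phase that comes to 34.7 kcal/mol. The last level in the series gives a barrier in electronic energy above the reactant at its lowest located minimum at ωB97X-D/def2-TZVP//B3LYP-D3(BJ)/def2-SVP in the gas phase that comes to 30.0 kcal/mol.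

Now the reaction energies. The step has a 22.3 kcal/mol reaction energy in electronic energy between the separate, relaxed molecules of the two sides at B3LYP-D3(BJ)/def2-SVP in the gas phase. Next come a 19.3 kcal/mol reaction energy in electronic energy between the separate, relaxed molecules of the two sides at B3LYP/def2-SVP//B3LYP-D3(BJ)/def2-SVP in the gas phase and then a 19.7 kcal/mol reaction energy in electronic energy between the separate, relaxed molecules of the two sides at B3LYP/6-31G(d)//B3LYP-D3(BJ)/def2-SVP in the gas phase. The following two levels give a 20.2 kcal/mol reaction energy in electronic energy between the separate, relaxed molecules of the two sides at M06-2X/6-31G(d)//B3LYP-D3(BJ)/def2-SVP in the gas phase and a 30.1 kcal/mol reaction energy in electronic energy between the separate, relaxed molecules of the two sides at PBE0-D3(BJ)/def2-SVP//B3LYP-D3(BJ)/def2-SVP in the gas phase. The last level gives a 16.6 kcal/mol reaction energy in electronic energy between the separate, relaxed molecules of the two sides at ωB97X-D/def2-TZVP//B3LYP-D3(BJ)/def2-SVP in the gas phase.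

How far does each barrier stand from the one at the geometry's own level? Taking the levels in the same order, going from B3LYP-D3(BJ)/def2-SVP to B3LYP/def2-SVP//B3LYP-D3(BJ)/def2-SVP, in electronic energy in the gas phase, moves the barrier, counted from the reactant at its lowest located minimum, by 0.2 kcal/mol, which counts as about the same. With the basis set changed as well, going from B3LYP-D3(BJ)/def2-SVP to B3LYP/6-31G(d)//B3LYP-D3(BJ)/def2-SVP, in electronic energy in the gas phase, moves the barrier, counted from the reactant at its lowest located minimum, by 0.7 kcal/mol, which counts as about the same. At the next level, going from B3LYP-D3(BJ)/def2-SVP to M06-2X/6-31G(d)//B3LYP-D3(BJ)/def2-SVP, in electronic energy in the gas phase, raises the barrier, counted from the reactant at its lowest located minimum, by 2.5 kcal/mol. For the level after that, going from B3LYP-D3(BJ)/def2-SVP to PBE0-D3(BJ)/def2-SVP//B3LYP-D3(BJ)/def2-SVP, in electronic energy in the gas phase, raises the barrier, counted from the reactant at its lowest located minimum, by 6.3 kcal/mol. Finally, going from B3LYP-D3(BJ)/def2-SVP to ωB97X-D/def2-TZVP//B3LYP-D3(BJ)/def2-SVP, in electronic energy in the gas phase, raises the barrier, counted from the reactant at its lowest located minimum, by 1.6 kcal/mol.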